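Frontier orbital energies are the starting point for the step `CC(C)(C)C[C:3]#[CH:4].C[BH:1]C>>CC(C)(C)C[C:3](=[CH2:4])[B:1](C)C`, in which partner A is `[CH:4]#[C:3]CC(C)(C)C`, which bears C3 and C4, and partner B is `C[BH:1]C`, which bears B1 and H1. Partner A has the HOMO of partner A at -7.3 eV at B3LYP-D3(BJ)/def2-SVP and the LUMO of partner A at 0.9 eV at B3LYP-D3(BJ)/def2-SVP. Partner B has the HOMO of partner B at -8.3 eV at B3LYP-D3(BJ)/def2-SVP and the LUMO of partner B at -0.7 eV at B3LYP-D3(BJ)/def2-SVP. Which pairing of an occupied with an empty orbital lies closer in energy? Here the gap from the HOMO of partner B to the LUMO of partner A at B3LYP-D3(BJ)/def2-SVP, 9.3 eV, is larger than the gap from the HOMO of partner A to the LUMO of partner B at B3LYP-D3(BJ)/def2-SVP, 6.6 eV.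

The step drawn here, read from left to right, is a hydroboration of an alkyne by a free monomeric borane, boron and hydrogen adding to one side over four centres.

The drawn structures define what has to change. C3 is the internal alkyne carbon, and it bears a methylene group that leads on to a tert-butyl group. C4 is the terminal alkyne carbon and carries one hydrogen of its own. B1 bears two methyl groups and H1. Two bonds form, C3-B1 and C4-H1, and one breaks, B1-H1. The triple bond C3-C4 becomes a double bond in the product. Two questions are open: which of the two new bonds has come further at the transition state, and which partner has given up charge there?

For what comes next, the charges are IAO charges and the bond orders are of Wiberg's kind, in the IAO basis, at B3LYP-D3(BJ)/def2-SVP. The optimised saddle point has C3-B1 at 1.78 Å and C4-H1 at 1.80 Å and B1-H1 at 1.25 Å at the transition state. The bond that breaks starts from B1-H1 at 1.21 Å at the reactant end of the path. The two new bonds finish at C3-B1 at 1.58 Å at the product end of the path and C4-H1 at 1.09 Å. In terms of bond order, C3-B1 has covered 50% of the way to its product bond order at the transition state, whereas C4-H1 has covered 15% of the way to its product bond order. For the bond that breaks, B1-H1 has covered 23% of the way to its product bond order. As for the sequence, along the path C4-H1 lags behind C3-B1. Where does this place the transition state between reactants and product? The saddle point is early, and on average the three forming and breaking bonds stand at 29% of their change in bond order at the transition state. The path runs in two stages through a single transition state, with no minimum between them.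

Which way has the charge moved by this point? In the calculation, partner A has given up 0.23 e of charge at the transition state, and partner B has taken up 0.23 e of charge at the transition state. The boron atom itself goes from 0.20 e on B1 at the reactant end of the path to 0.03 e on B1 at the transition state.

The energies come next, and unless something else is named, an energy here is an enthalpy at B3LYP-D3(BJ)/def2-TZVP on geometries from B3LYP-D3(BJ)/def2-SVP in the gas phase and a barrier is counted from the separated molecules. What does it cost to bend each partner into its shape at the saddle point? Here the electronic distortion energy of partner B at B3LYP-D3(BJ)/def2-SVP in the gas phase, 19.9 kcal/mol, is larger than that of partner A, 6.9 kcal/mol. Set against that cost is an electronic interaction energy of -26.3 kcal/mol between the two distorted partners at the transition state at B3LYP-D3(BJ)/def2-SVP in the gas phase. How high is the climb from the starting materials? The calculation gives a barrier of 5.7 kcal/mol above the separated molecules, in enthalpy at B3LYP-D3(BJ)/def2-TZVP//B3LYP-D3(BJ)/def2-SVP in the gas phase. Where does the step end? It closes with a -42.2 kcal/mol reaction energy between the separate, relaxed molecules of the two sides, in enthalpy at B3LYP-D3(BJ)/def2-TZVP//B3LYP-D3(BJ)/def2-SVP in the gas phase.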